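In `C/[C:4]([CH3:3])=[CH:6]/[CH:1]=[N:7]/c1cccc(C#N)c1>>C[C:4](=[CH2:3])/[CH:6]=[CH:1]\[NH:7]c1cccc(C#N)c1`, two methyl groups sit on C4, and one of them, C3, carries H3; N7 carries a benzene ring with a cyano group meta to the nitrogen.

As drawn, from left to right, this step is a [1,5] sigmatropic shift of hydrogen from a methyl group, cis to the imine carbon and facing the lone pair of nitrogen, to the nitrogen of a 1-azadiene, giving a dienamine.

The molecule on the left is an imine with a carbon-carbon double bond next to it: C1 bears one hydrogen and is double-bonded to N7, and its other neighbour, C6, bears one hydrogen and is double-bonded to C4. N7 bears no hydrogen on this side. The molecule on the right is an open-chain dienamine. H3 passes from C3 to N7: N7-H3 is the new bond and C3-H3 is gone. C3 is left with two hydrogens, a methylene end on C4, and C3-C4 rises to a double bond. C4-C6 drops to a single bond. C6-C1 rises to a double bond, with C4 and N7 cis across it as drawn. C1-N7 drops to a single bond, and N7 now bears the former H3, C1 and the benzene ring. C4 bears the methylene end, the remaining methyl group and C6.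

The comparison is of electronic energies in the gas phase; each reaction energy is taken between the reactant and the product, each at its lowest located minimum; the two levels differ in how the energy is computed, not in the structures: the geometries are those of B3LYP-D3(BJ)/def2-SVP.

This step's reaction energy is 1.6 kcal/mol at M06-2X/def2-TZVP and 2.8 kcal/mol at ωB97M-V/def2-TZVP: the reaction energy shifts by +1.2 kcal/mol.

Among the 71 steps counted for this class, shifts run from +0.7 kcal/mol to +1.4 kcal/mol in eight cases of ten, with a median of +1.1 kcal/mol; this step is among those counted and lies inside that span.

On a further step of the class, its reaction energy at M06-2X/def2-TZVP plus 1.1 kcal/mol stands for the one at ωB97M-V/def2-TZVP; 0.4 kcal/mol is the margin, that span's farthest reach from its median; what the margin covers is the shift's spread among the counted steps, not the error of either level.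

For this step the rule yields 1.6 kcal/mol plus 1.1 kcal/mol, that is 2.7 kcal/mol; at ωB97M-V/def2-TZVP the calculation gives 2.8 kcal/mol; the two values lie 0.1 kcal/mol apart, inside the margin.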